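I start with what the forecaster had. It could see the structures, the bonds that change, the level and the medium. It could see no number of the calculation. I begin from the same place. Here is the reaction as drawn: `CCC[C:3]#[N+:9][S-:5].c1csc([C:4]#[CH:2])c1>>CCC[c:3]1[n:9][s:5][c:4](-c2cccs2)[cH:2]1`. As drawn, from left to right, this step is a 1,3-dipolar cycloaddition of a nitrile sulfide to an alkyne. Partner A is `CCC[C:3]#[N+:9][S-:5]`, which bears C3, S5 and N9, and partner B is `[CH:2]#[C:4]c1cccs1`, which bears C2 and C4.

I read the structures one at a time. In partner A, N9 stands between C3 and S5. N9 bears the formal plus charge and S5 bears the formal minus charge. C3 is joined to N9 by a triple bond and carries the propyl chain. In partner B, C2 and C4 are joined by a triple bond. C2 carries a hydrogen and C4 carries the thienyl ring. Two bonds form, C3-C2 and S5-C4. A new five-membered ring closes. In the drawn product, that ring holds C3, N9, S5, C4 and C2. The propyl chain stays on C3 and the thienyl ring stays on C4.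

Now the forecaster's reasoning. It thought partner A would be a high-energy, weakly bound dipole. From that it expected a low intrinsic barrier. It expected a low barrier above the complex of the two partners as well. It also expected the closing of the ring to release a great deal of energy. The forecaster reasoned that so strongly downhill a step should have an early transition state. Both forming bonds would still be long there. The forecaster expected C3-C2 to be the shorter of the pair. It reasoned that carbon-carbon bonding distances would be short and that the dipole carbon would have the larger orbital coefficient. The forecaster argued that a sulfur-carbon bond would have a long equilibrium length and diffuse orbitals, so S5-C4 should stay long at the transition state.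

Now I turn to the calculation, one thing at a time. What does the saddle point look like? The calculation locates one with a single imaginary frequency of 370i cm-1. Along the path the bonds change in one stage.

I take C3-C2 now. The optimised structure has C3-C2 measuring 2.25 Å at the transition state. The forecast of 2.25 Å for C3-C2 came out exactly right, which counts as a hit.

The sulfur side comes next. Here the same structure has S5-C4 measuring 2.92 Å. The forecast of 2.60 Å for S5-C4 came out 0.32 Å too short.

For scale, I look at the finished ring, which has C3-C2 measuring 1.43 Å at the product end of the path and S5-C4 measuring 1.74 Å. The motion at the saddle point is the next thing to read. C3-C2 makes up 85% of the stretching of the two forming bonds in the imaginary mode, and S5-C4 makes up 15% of the stretching of the two forming bonds in the imaginary mode.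

I want a second measure of the saddle point. The bond orders are of Wiberg's kind, in the IAO basis and the charges are IAO charges, at B3LYP-D3(BJ)/def2-SVP. The calculation assigns a bond order of 0.24 for C3-C2 at the transition state and a bond order of 0.17 for S5-C4. The two drawn triple bonds carry a bond order of 2.22 for C3-N9 and a bond order of 2.54 for C2-C4. How far have the forming bonds come? C3-C2 stands at 19% of its change in bond order, and S5-C4 stands at 15% of its change in bond order. On average the two forming bonds stand at 17% of their change in bond order. The blind forecast that the transition state would be early holds: the transition state is early.

Where does the charge go? On the sulfur, the calculation places -0.16 e on S5 at the reactant end of the path and -0.02 e on S5 at the transition state. On the terminal alkyne carbon, it places -0.22 e on C2 at the reactant end of the path and -0.25 e on C2 at the transition state. Between the two molecules, partner A has given up 0.05 e of charge at the transition state, and partner B has taken up 0.05 e of charge at the transition state.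

Now I need energies, and I fix what they mean. Unless something else is named, an energy here is an electronic energy at ωB97M-V/def2-TZVP on geometries from B3LYP-D3(BJ)/def2-SVP in the gas phase, and a barrier is counted from the complex of the two partners. The whole step comes with a reaction energy of -77.1 kcal/mol in electronic energy between the minima at the two ends of the path at ωB97M-V/def2-TZVP//B3LYP-D3(BJ)/def2-SVP in the gas phase.

I check the continuum models of solvent before the climb itself. Going from the gas phase to the SMD (solvation model based on density) continuum model of acetonitrile at B3LYP-D3(BJ)/def2-SVP, in electronic energy, moves the barrier, counted from the complex of the two partners, by 0.4 kcal/mol, which counts as about the same. Going from the gas phase to the SMD (solvation model based on density) continuum model of toluene at B3LYP-D3(BJ)/def2-SVP, in electronic energy, moves the barrier, counted from the complex of the two partners, by 0.0 kcal/mol, which counts as about the same.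

How high is the climb? The barrier in electronic energy above the complex of the two partners in the gas phase, always with the saddle point and the minima on both sides as optimised at B3LYP-D3(BJ)/def2-SVP, comes to 15.9 kcal/mol at B3LYP-D3(BJ)/def2-SVP, 15.4 kcal/mol at B3LYP/6-31G(d), 15.8 kcal/mol at B3LYP-D3(BJ)/6-31G(d), 19.6 kcal/mol at ωB97X-D/def2-SVP and 19.4 kcal/mol at ωB97M-V/def2-TZVP. The blind forecast of 10.5 kcal/mol for the barrier in electronic energy above the complex of the two partners at ωB97M-V/def2-TZVP//B3LYP-D3(BJ)/def2-SVP in the gas phase came out 8.9 kcal/mol too low.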